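How far does the barrier of this step move between two kinds of calculation, and what do I allow for on the next step of its kind: `CC[C@@H]1[C@@H](C(=O)OC)[C@:5]2(C)[N:4]=[N:1][C@H:6]1[N:7]=[N:9]2>>CC[C@@H]1[C@@H](C(=O)OC)[C:5](C)=[N:4][N:1]=[CH:6]1.[N:7]#[N:9]`?

Start with the bonds, as they tell us what has to happen. Two bonds have to break, C5-N9 and N7-C6, and no bond has to be made between atoms that were apart.

The step drawn here, read from left to right, is a retro-Diels-Alder loss of dinitrogen from the bicyclic adduct of an azine and an alkene.

Now let us read the reactant slowly. It has two bridgehead carbons, C5 and C6, joined by three bridges of two atoms each. One bridge is N4 and N1, doubly bonded to each other; a second is N9 and N7, also doubly bonded to each other; the third is a pair of saturated carbons. Any two bridges, with the bridgeheads, make a six-membered ring. C5 carries a methyl group, and its neighbour in the carbon bridge carries a methyl ester group. C6 carries a hydrogen atom, and its neighbour in the carbon bridge carries an ethyl group. Each bridgehead starts with four single bonds, two of them to nitrogen.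

Once C5-N9 and N7-C6 are broken, the bridge of N9 and N7 departs as dinitrogen, and N9-N7 rises to a triple bond. What remains is one six-membered ring with four carbons and two adjacent nitrogens. In it, C5-N4 rises to a double bond, C6-N1 rises to a double bond, and N1-N4 drops to a single bond.

The geometries come from B3LYP-D3(BJ)/def2-SVP; the barriers, electronic energies in the gas phase, count from the reactant at its lowest located minimum. At B3LYP-D3(BJ)/def2-SVP this step's barrier is 9.4 kcal/mol, at ωB97M-V/def2-TZVP 12.4 kcal/mol: a move by +3.0 kcal/mol. The class's own record, 376 steps computed alike: a median move of +3.3 kcal/mol, eight of ten from +2.8 kcal/mol to +3.8 kcal/mol: this step lies inside that span. With the median of the class added, the barrier at B3LYP-D3(BJ)/def2-SVP met the one at ωB97M-V/def2-TZVP within 0.5 kcal/mol in eight of ten or more of the counted steps; the same sum and allowance serve for a next step computed alike. If nothing is added, this step's barrier at B3LYP-D3(BJ)/def2-SVP is 3.0 kcal/mol off the one at ωB97M-V/def2-TZVP; with the median added the sum reads 12.7 kcal/mol and misses by 0.3 kcal/mol: within the allowance. This step is itself among the 376 steps counted.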